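Look at the labels in `O=[C:4]=[CH:2]Br.O=[N+]([O-])c1cccc([CH:5]=[O:3])c1>>O=[N+]([O-])c1cccc([C@@H:5]2[C@H:2](Br)[C:4](=O)[O:3]2)c1`: two bonds have to be made here, C2-C5 and C4-O3. C2 is the carbon that carries the bromine, and C5 is the carbon of the aldehyde group on the nitro-substituted benzene ring. C4 is the carbonyl carbon of the smaller reactant, and O3 is the aldehyde oxygen. And what has to give way? C2-C4 drops to a single bond, and C5-O3 drops to a single bond. Count the atoms in the new ring of the product as drawn: four. As drawn, from left to right, this step is a [2+2] cycloaddition of a ketene with a carbonyl compound to a beta-lactone.

Where do the structures come from? The saddle point and the minima on both sides were optimised at B3LYP-D3(BJ)/def2-SVP in the gas phase, and every other level you meet today is a single point on those geometries. So here are your open questions. How high is the barrier at each level? What reaction energy does each level give? And how far does each barrier lie from the one at the level of the geometry?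

Let's fix the convention: what follows is electronic energy at B3LYP-D3(BJ)/def2-SVP in the gas phase wherever nothing else is named, with each barrier counted from the separated molecules. Start with the level of the geometry, where the calculation gives a 14.5 kcal/mol barrier in electronic energy above the separated molecules at B3LYP-D3(BJ)/def2-SVP in the gas phase. Now swap the basis set and keep the rest, and you have a 17.1 kcal/mol barrier in electronic energy above the separated molecules at B3LYP-D3(BJ)/def2-TZVP//B3LYP-D3(BJ)/def2-SVP in the gas phase. What about a different functional? Here you get a 17.7 kcal/mol barrier in electronic energy above the separated molecules at M06-2X/6-31G(d)//B3LYP-D3(BJ)/def2-SVP in the gas phase. Give that functional the other basis set, and the result is a 20.7 kcal/mol barrier in electronic energy above the separated molecules at M06-2X/def2-TZVP//B3LYP-D3(BJ)/def2-SVP in the gas phase. Two levels remain. The next one brings a 14.3 kcal/mol barrier in electronic energy above the separated molecules at PBE0-D3(BJ)/def2-TZVP//B3LYP-D3(BJ)/def2-SVP in the gas phase. The last one brings a 19.9 kcal/mol barrier in electronic energy above the separated molecules at ωB97X-D/def2-SVP//B3LYP-D3(BJ)/def2-SVP in the gas phase.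

Now look at the two ends of the reaction, in the same sequence. You begin with a reaction energy in electronic energy between the separate, relaxed molecules of the two sides at B3LYP-D3(BJ)/def2-SVP in the gas phase that comes to -31.7 kcal/mol. Then comes a reaction energy in electronic energy between the separate, relaxed molecules of the two sides at B3LYP-D3(BJ)/def2-TZVP//B3LYP-D3(BJ)/def2-SVP in the gas phase that comes to -26.5 kcal/mol. The third entry is a reaction energy in electronic energy between the separate, relaxed molecules of the two sides at M06-2X/6-31G(d)//B3LYP-D3(BJ)/def2-SVP in the gas phase that comes to -36.6 kcal/mol. Its partner is a reaction energy in electronic energy between the separate, relaxed molecules of the two sides at M06-2X/def2-TZVP//B3LYP-D3(BJ)/def2-SVP in the gas phase that comes to -31.4 kcal/mol. After that you have a reaction energy in electronic energy between the separate, relaxed molecules of the two sides at PBE0-D3(BJ)/def2-TZVP//B3LYP-D3(BJ)/def2-SVP in the gas phase that comes to -35.9 kcal/mol. You close the series with a reaction energy in electronic energy between the separate, relaxed molecules of the two sides at ωB97X-D/def2-SVP//B3LYP-D3(BJ)/def2-SVP in the gas phase that comes to -36.5 kcal/mol.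

Back to the barrier, and now set each level against the level of the geometry. What does the swap of basis set amount to? Going from B3LYP-D3(BJ)/def2-SVP to B3LYP-D3(BJ)/def2-TZVP//B3LYP-D3(BJ)/def2-SVP, in electronic energy in the gas phase, raises the barrier, counted from the separated molecules, by 2.6 kcal/mol. And the change of functional? Going from B3LYP-D3(BJ)/def2-SVP to M06-2X/6-31G(d)//B3LYP-D3(BJ)/def2-SVP, in electronic energy in the gas phase, raises the barrier, counted from the separated molecules, by 3.2 kcal/mol. What about that functional with its other basis set? Going from B3LYP-D3(BJ)/def2-SVP to M06-2X/def2-TZVP//B3LYP-D3(BJ)/def2-SVP, in electronic energy in the gas phase, raises the barrier, counted from the separated molecules, by 6.2 kcal/mol. Take the next level on your list. Going from B3LYP-D3(BJ)/def2-SVP to PBE0-D3(BJ)/def2-TZVP//B3LYP-D3(BJ)/def2-SVP, in electronic energy in the gas phase, moves the barrier, counted from the separated molecules, by 0.2 kcal/mol, which counts as about the same. And the last one? Going from B3LYP-D3(BJ)/def2-SVP to ωB97X-D/def2-SVP//B3LYP-D3(BJ)/def2-SVP, in electronic energy in the gas phase, raises the barrier, counted from the separated molecules, by 5.4 kcal/mol.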